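The question is how high the barrier of this step stands, and which number the word barrier refers to.

The diene `[CH2:7]=[CH:6][C:8](=[CH2:3])Br` carries bromine on C8, an inner carbon bonded to C3 and C6. The aldehyde `C[Si](C)(C)C[CH:2]=[O:9]` carries a trimethylsilylmethyl group on its carbonyl carbon C2. The reaction as drawn is `Br[C:8]([CH:6]=[CH2:7])=[CH2:3].C[Si](C)(C)C[CH:2]=[O:9]>>C[Si](C)(C)C[C@@H:2]1[CH2:7][CH:6]=[C:8](Br)[CH2:3][O:9]1`. The step drawn here, read from left to right, is a hetero-Diels-Alder reaction of a diene with a heterodienophile. C7-C2 and C3-O9 are the new bonds. C6-C8 rises to a double bond, while C7-C6, C8-C3 and C2-O9 each drop to a single bond. The product `C[Si](C)(C)C[C@@H:2]1[CH2:7][CH:6]=[C:8](Br)[CH2:3][O:9]1` has a six-membered ring that contains O9.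

The forecaster reasoned that the bromine would make the diene slightly poorer in electrons. It reasoned that the silylmethyl group would make the aldehyde less electrophilic. The forecaster concluded that an unactivated aldehyde should face a harder climb than an activated alkene would. The forecaster expected the reaction to release energy because two new single bonds would replace two pi bonds. It expected less release than in an all-carbon case because the strong carbonyl pi bond would be given up.

Here the level is ωB97M-V/def2-TZVP//B3LYP-D3(BJ)/def2-SVP in the gas phase, energies are told in electronic energy and a barrier is measured from the separated molecules, save where something else is named. The transition state computed for this step is the exo one; the endo one lies lower in energy. The calculation gives a 30.2 kcal/mol barrier at ωB97M-V/def2-TZVP//B3LYP-D3(BJ)/def2-SVP in the gas phase, in electronic energy, above the separated molecules. The blind forecast of 26.0 kcal/mol for the barrier in electronic energy above the separated molecules at ωB97M-V/def2-TZVP//B3LYP-D3(BJ)/def2-SVP in the gas phase proved 4.2 kcal/mol too low.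

The same saddle point can be quoted in other kinds of energy. Next comes a 32.1 kcal/mol barrier at ωB97M-V/def2-TZVP//B3LYP-D3(BJ)/def2-SVP in the gas phase, in electronic energy with zero-point energy, above the separated molecules. Enthalpy brings a 31.2 kcal/mol barrier at ωB97M-V/def2-TZVP//B3LYP-D3(BJ)/def2-SVP in the gas phase, in enthalpy, above the separated molecules. The free energy appears as a 45.2 kcal/mol barrier at ωB97M-V/def2-TZVP//B3LYP-D3(BJ)/def2-SVP in the gas phase, in free energy (harmonic, 1 atm), above the separated molecules. The treatment of low modes then gives a 46.3 kcal/mol barrier at ωB97M-V/def2-TZVP//B3LYP-D3(BJ)/def2-SVP in the gas phase, in free energy (low modes after Grimme, 1 atm), above the separated molecules.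

The standard state of a free energy is the reference condition of each species, either a set pressure of gas or a set molar concentration of dissolved molecules. On the molar standard state, the saddle point stands at a 43.3 kcal/mol barrier at ωB97M-V/def2-TZVP//B3LYP-D3(BJ)/def2-SVP in the gas phase, in free energy (harmonic, 1 M), above the separated molecules. With the low modes treated as before, the figure is a 44.4 kcal/mol barrier at ωB97M-V/def2-TZVP//B3LYP-D3(BJ)/def2-SVP in the gas phase, in free energy (low modes after Grimme, 1 M), above the separated molecules.

Now the level of theory, on unchanged geometries. With the saddle point and the minima on both sides kept as optimised at B3LYP-D3(BJ)/def2-SVP, the barrier in electronic energy above the separated molecules in the gas phase comes to 24.3 kcal/mol at B3LYP-D3(BJ)/def2-SVP, 30.4 kcal/mol at B3LYP/6-31G(d), 30.2 kcal/mol at M06-2X/def2-TZVP, 27.8 kcal/mol at ωB97X-D/def2-SVP and 30.2 kcal/mol at ωB97M-V/def2-TZVP. Set against the level of the geometry, going from B3LYP-D3(BJ)/def2-SVP to B3LYP/6-31G(d)//B3LYP-D3(BJ)/def2-SVP, in electronic energy in the gas phase, raises the barrier, counted from the separated molecules, by 6.1 kcal/mol. In the same comparison, going from B3LYP-D3(BJ)/def2-SVP to M06-2X/def2-TZVP//B3LYP-D3(BJ)/def2-SVP, in electronic energy in the gas phase, raises the barrier, counted from the separated molecules, by 5.9 kcal/mol. The third entry is that going from B3LYP-D3(BJ)/def2-SVP to ωB97X-D/def2-SVP//B3LYP-D3(BJ)/def2-SVP, in electronic energy in the gas phase, raises the barrier, counted from the separated molecules, by 3.5 kcal/mol.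

The step leads to the ring. The path ends with a -22.1 kcal/mol reaction energy at ωB97M-V/def2-TZVP//B3LYP-D3(BJ)/def2-SVP in the gas phase, in electronic energy, between the minima at the two ends of the path. The geometry's level has a -20.1 kcal/mol reaction energy at B3LYP-D3(BJ)/def2-SVP in the gas phase, in electronic energy, between the minima at the two ends of the path. The separate molecules give a -26.0 kcal/mol reaction energy at ωB97M-V/def2-TZVP//B3LYP-D3(BJ)/def2-SVP in the gas phase, in electronic energy, between the separate, relaxed molecules of the two sides. The blind forecast of -25.0 kcal/mol for the reaction energy in electronic energy between the separate, relaxed molecules of the two sides at ωB97M-V/def2-TZVP//B3LYP-D3(BJ)/def2-SVP in the gas phase proved 1.0 kcal/mol too high, which counts as a hit.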